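`C1CC(C[C:5](=[O:6])[CH2:2][SiH3:3])C1`

The bonds to be made and broken lie among Si3, O6 and C2 of this reaction: `C1CC(C[C:5](=[O:6])[CH2:2][SiH3:3])C1>>C1CC(C[C:5]([O:6][SiH3:3])=[CH2:2])C1`.

As drawn, from left to right, this step is a 1,3-shift of a silyl group from carbon to oxygen.

What is the molecule on the left? It is a ketone: C5 carries O6 by a double bond and has two carbon neighbours. One is C2, a methylene carbon that bears Si3, and Si3 carries three hydrogens. The other is an unlabelled methylene carbon joined to a cyclobutane ring of four carbons.

What is the molecule on the right? It is a silyl enol ether, an isomer of the ketone. O6 stands between C5 and Si3, and C2 is a methylene end on C5.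

Which bonds are new and which are gone? Si3-O6 forms and Si3-C2 breaks: Si3 passes from C2 to O6. C2-C5 rises to a double bond, and C5-O6 drops to a single bond.

By reaction energy is meant the difference between the reactant and the product, each at its lowest located minimum; the geometries come from B3LYP-D3(BJ)/def2-SVP and stay the same at both levels; electronic energies in the gas phase are used throughout. From B3LYP-D3(BJ)/def2-SVP to B3LYP-D3(BJ)/def2-TZVP this step's reaction energy goes from -5.0 kcal/mol to -7.9 kcal/mol; that is a shift of -2.9 kcal/mol. In this class, with 203 steps counted, the shift has its median at -2.5 kcal/mol; -3.3 kcal/mol to -1.8 kcal/mol holds eight of ten; this step is among those counted and lies inside that span. On a further step of the class, the estimate of the reaction energy at B3LYP-D3(BJ)/def2-TZVP is the value at B3LYP-D3(BJ)/def2-SVP less 2.5 kcal/mol, allowing 0.8 kcal/mol (how far that span reaches from its median); that margin is on the change of level alone. Applied to this step, the rule turns -5.0 kcal/mol into -7.5 kcal/mol (less 2.5 kcal/mol); at B3LYP-D3(BJ)/def2-TZVP the calculation gives -7.9 kcal/mol, 0.4 kcal/mol away, inside the margin.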